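`CC(=O)/[CH:2]=[CH:9]/[CH:8]=[CH:4]/C.C[N:7]=[O:3]`

Which bonds between the labelled atoms C2, C4, N7 and O3 are made, and which are broken, is read from the reaction as drawn: `CC(=O)/[CH:2]=[CH:9]/[CH:8]=[CH:4]/C.C[N:7]=[O:3]>>CC(=O)[C@H:2]1[CH:9]=[CH:8][C@@H:4](C)[O:3][N:7]1C`. As drawn, from left to right, this step is a hetero-Diels-Alder reaction of a diene with a heterodienophile. Two bonds form: C2-N7 and C4-O3. No pair of atoms loses its bond altogether. C2-C9 drops to a single bond, C8-C4 drops to a single bond, N7-O3 drops to a single bond, and C9-C8 rises to a double bond. The left side holds two molecules. The diene `C/[CH:4]=[CH:8]/[CH:9]=[CH:2]/C(C)=O` is an open-chain ketone. Its end carbon C2 carries one hydrogen and the acetyl group, and its other end carbon C4 carries one hydrogen and a methyl group. The inner carbons C9 and C8 each carry one hydrogen. The heterodienophile `C[N:7]=[O:3]` is nitrosomethane, with a methyl group on N7 and with O3 bonded to N7 alone. The right side holds one molecule, `CC(=O)[C@H:2]1[CH:9]=[CH:8][C@@H:4](C)[O:3][N:7]1C`, a six-membered ring that runs through C2, C9, C8, C4, O3 and N7 in that order. As drawn, C2 and C4 are its two stereocentres, and N7 is bonded to two ring atoms and a methyl group. All energies are electronic energies in the gas phase; the two levels differ in how the energy is computed, not in the structures: the geometries are those of B3LYP-D3(BJ)/def2-SVP; by reaction energy is meant the difference between the separate, relaxed molecules of the two sides. For this step the calculation gives a reaction energy of -30.1 kcal/mol at B3LYP-D3(BJ)/def2-SVP and of -22.2 kcal/mol at B3LYP-D3(BJ)/def2-TZVP: a shift of +7.9 kcal/mol. In this class, with 648 steps counted, the median shift is +6.6 kcal/mol, with eight of ten between +4.2 kcal/mol and +7.8 kcal/mol; this step is among those counted and lies over that span. For a further step in this class, the estimate of the reaction energy at B3LYP-D3(BJ)/def2-TZVP is the value at B3LYP-D3(BJ)/def2-SVP plus 6.6 kcal/mol, allowing 2.4 kcal/mol, as far as that span reaches from the median; what the margin covers is the shift's spread among the counted steps, not the error of either level. Worked on this step, -30.1 kcal/mol plus 6.6 kcal/mol makes -23.5 kcal/mol; the calculation at B3LYP-D3(BJ)/def2-TZVP has -22.2 kcal/mol; the difference, 1.3 kcal/mol, is inside the margin; since the margin is the span's longer side, a step beyond the end nearer the median can still lie inside it. With the geometries unchanged, a better level, ωB97M-V/def2-TZVP, gives this step a reaction energy of -31.2 kcal/mol.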